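Begin with what the forecaster could see, and what not. It had the structures, the bonds that change, the level and the medium, and you have the same drawing in front of you: `FC(F)(F)c1cccc(/[CH:3]=[CH:4]/[O:1][CH2:2][C:5]#[CH:7])c1>>FC(F)(F)c1cccc([C@H:3]([CH:7]=[C:5]=[CH2:2])[CH:4]=[O:1])c1`. What could it not see? Any energy, any distance, any bond order from the calculation.

Read the left side of that drawing with care. O1 links the vinyl carbon C4 to the methylene carbon C2. C3 and C4 share a double bond, and C3 carries the aryl ring with its trifluoromethyl group. C2 is joined to C5, which is triple-bonded to the terminal carbon C7. Now the right side: what has changed? C3-C7 forms and O1-C2 breaks. C4-O1 rises to a double bond, giving an aldehyde, and C3-C4 drops to a single bond. C2-C5 gains double-bond character, and C5-C7 is drawn double here, triple on the left. The reacting atoms O1, C2, C5, C7, C3 and C4 form a ring of six atoms at the transition state.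

As drawn, from left to right, this step is a propargyl Claisen-type [3,3]-sigmatropic rearrangement to an allene.

What did the forecaster make of this? It reasoned that no charges would be created and that the electrons would simply cycle around the six atoms. The forecaster expected a barrier in the range typical of pericyclic ether rearrangements. It thought the trifluoromethyl group would do little for a nearly nonpolar cyclic transition state, and it expected only a small lowering from that quarter. Next come the distances. The forecaster reasoned that the linear alkyne end C7 would be less nucleophilic than an alkene end, and that this would keep the forming C3-C7 bond long. The breaking O1-C2 bond should be clearly stretched as well. The forecaster concluded that both partial bonds would sit roughly midway between their end values, and that the transition state would be central.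

So how high is the climb? The level is ωB97X-D/def2-TZVP//B3LYP-D3(BJ)/def2-SVP in the gas phase and the energies are given in electronic energy with zero-point energy, unless something else is named; a barrier is counted from the minimum at the reactant end of the path. What do the surroundings do to it? Going from the gas phase to the SMD (solvation model based on density) continuum model of acetonitrile at B3LYP-D3(BJ)/def2-SVP, in electronic energy, moves the barrier, counted from the reactant at its lowest located minimum, by 1.0 kcal/mol, which counts as about the same. With a second medium, going from the gas phase to the SMD (solvation model based on density) continuum model of toluene at B3LYP-D3(BJ)/def2-SVP, in electronic energy, moves the barrier, counted from the reactant at its lowest located minimum, by 0.2 kcal/mol, which counts as about the same. Now the choice of method. With the saddle point and the minima on both sides kept as optimised at B3LYP-D3(BJ)/def2-SVP, the barrier in electronic energy with zero-point energy above the minimum at the reactant end of the path in the gas phase comes to 24.5 kcal/mol at B3LYP-D3(BJ)/def2-SVP, 23.2 kcal/mol at B3LYP-D3(BJ)/def2-TZVP, 30.2 kcal/mol at M06-2X/def2-TZVP, 26.2 kcal/mol at PBE0-D3(BJ)/def2-SVP and 29.4 kcal/mol at ωB97X-D/def2-TZVP. The blind forecast of 29.0 kcal/mol for the barrier in electronic energy with zero-point energy above the minimum at the reactant end of the path at ωB97X-D/def2-TZVP//B3LYP-D3(BJ)/def2-SVP in the gas phase came out 0.4 kcal/mol too low, which counts as a hit. For the whole step, the calculation arrives at a reaction energy in electronic energy with zero-point energy between the minima at the two ends of the path at ωB97X-D/def2-TZVP//B3LYP-D3(BJ)/def2-SVP in the gas phase that comes to -21.7 kcal/mol.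

Turn to the ether bond, which starts out with an O1-C2 distance of 1.42 Å at the reactant end of the path. The optimised saddle point has an O1-C2 distance of 1.84 Å at the transition state. The forecast of 1.95 Å for O1-C2 came out 0.11 Å too long, which counts as a hit.

And the new bond? The product has a C3-C7 distance of 1.52 Å at the product end of the path, and the saddle point has a C3-C7 distance of 2.24 Å at the transition state. The forecast of 2.25 Å for C3-C7 came out 0.01 Å too long, which counts as a hit.

How far have the bonds come at that point? Bond orders are Wiberg bond orders in the IAO basis and charges are IAO charges, at B3LYP-D3(BJ)/def2-SVP. The two bonds that form and break show a C3-C7 bond order of 0.30 at the transition state and an O1-C2 bond order of 0.49. Around the ring you find a C4-O1 bond order of 1.39, a C2-C5 bond order of 1.37 and a C3-C4 bond order of 1.44, and the alkyne carbons have a C5-C7 bond order of 2.46. C3-C7 stands at 30% of its change in bond order, and O1-C2 stands at 48% of its change in bond order. The two forming and breaking bonds have made 39% of their change in bond order on average, with a synchronicity of 0.77 at the transition state. Along the path the bonds change in one stage. The blind forecast that the transition state would be central does not hold: this is an early transition state.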